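In `[H]/N=C\[CH2:1][NH2:6].O=[C:3]=[NH:4]>>[H]/N=C\[CH:1]=[N:6]\[H].O=[CH:3][NH2:4]` you have to make C3-H1 and N4-H6 and to break H1-C1 and H6-N6. The steps of one class all share one pattern of changing bonds between the same elements; in this step a carbon-hydrogen bond forms, a hydrogen-nitrogen bond forms, a carbon-hydrogen bond breaks, a hydrogen-nitrogen bond breaks, a carbon-nitrogen single bond becomes a double bond and a carbon-nitrogen double bond becomes a single bond; the members are steps that start from two molecules, taken from a public data set and computed anew. For the class it counts which bonds change and which of them share an atom, nothing else in the molecules; no member has more than 9 non-hydrogen atoms.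

What are you looking at? The molecule on the left is a two-carbon chain: one carbon is an imine carbon whose nitrogen carries one hydrogen, and the other, C1, is a methylene carbon bearing the amino nitrogen N6. The other molecule is isocyanic acid, with C3 doubly bonded to the oxygen and to N4, and with one hydrogen on N4. Where do the two transferred hydrogens start? H1 is one of the two hydrogens on C1, and H6 is one of the two on N6. Where do they end up? H1 lands on C3 and the former H6 on N4, the two ends of one carbon-nitrogen double bond. At the saddle point the reacting atoms form a ring of six atoms: C1, H1, C3, N4, H6 and N6. C1-N6 rises to a double bond, and N4-C3 drops to a single bond. What is new in the products? The chain is now a diimine, with one hydrogen on C1 and one on N6, and the isocyanic acid has become formamide, with the former H1 on C3 and two hydrogens on N4.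

Both barriers are electronic energies in the gas phase, counted from the separated molecules, on geometries from B3LYP-D3(BJ)/def2-SVP. This step's barrier reads 38.9 kcal/mol at B3LYP-D3(BJ)/def2-SVP and 51.1 kcal/mol at ωB97M-V/def2-TZVP, a move by +12.2 kcal/mol. For that change the class's median is +10.6 kcal/mol over 33 steps computed alike; eight of ten lie between +10.0 kcal/mol and +12.0 kcal/mol; this step lies over the upper end of that span. For a next step computed alike expect the barrier at ωB97M-V/def2-TZVP within 1.4 kcal/mol of its barrier at B3LYP-D3(BJ)/def2-SVP plus the class's median: it held in eight of ten or more of these steps. Left as it stands, this step's 38.9 kcal/mol at B3LYP-D3(BJ)/def2-SVP lies 12.2 kcal/mol from its barrier at ωB97M-V/def2-TZVP; the sum with the median, 49.5 kcal/mol, is 1.6 kcal/mol off, outside the allowance. This step belongs to the 33 steps counted.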